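Silyl shift between two oxygens, notes for later. Reading the acetoxymethyl reactant `CC(=O)OC[C:6](=[O:3])/[CH:5]=[C:2](/C)[O:8][SiH:9](C)C` and the methoxymethyl reactant `COC[C:6](=[O:3])/[CH:5]=[C:2](/C)[O:8][SiH:9](C)C` as drawn: the dimethylsilyl group sits on O8, O8 sits on C2, and C2 also carries a methyl group. C5 bears one hydrogen and links C2 to C6. C6 holds the carbonyl oxygen O3 and the group that varies. In this step O3-Si9 forms and O8-Si9 breaks, while C6-C5 and C2-O8 each rise to a double bond, and O3-C6 and C5-C2 each drop to a single bond. The change stands on C6, one bond from O3. Both members have a methylene on C6 and an oxygen on that methylene. That oxygen carries an acetyl group in one member and a methyl group in the other.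

The forecaster reasoned that both side chains would withdraw electron density inductively from C6 and O3. It expected the ester version to withdraw somewhat more strongly, because its oxygen would be a poorer donor. The forecaster argued that a less electron-rich O3 should be a weaker nucleophile toward silicon. It also expected the same pull to disfavour the enol ether on C6 in the acetoxymethyl member. The forecaster judged the groups remote from the forming and breaking bonds. It expected the methoxymethyl member to be marginally lower and the two barriers to be effectively the same.

The level is ωB97M-V/def2-TZVP//B3LYP-D3(BJ)/def2-SVP in the gas phase and the energies are given in electronic energy, unless something else is named; a barrier is counted from the reactant at its lowest located minimum. The blind forecast that the two barriers would come out about the same does not hold: the barrier in electronic energy above the reactant at its lowest located minimum at ωB97M-V/def2-TZVP//B3LYP-D3(BJ)/def2-SVP in the gas phase for the methoxymethyl member, 6.7 kcal/mol, is lower than that for the acetoxymethyl member, 8.9 kcal/mol. On the size of the gap, the blind forecast of 0.6 kcal/mol for the gap between the two barriers in electronic energy above the reactant at its lowest located minimum at ωB97M-V/def2-TZVP//B3LYP-D3(BJ)/def2-SVP in the gas phase came out 1.6 kcal/mol too small. Going from one member to the other on C6, the barrier in electronic energy above the reactant at its lowest located minimum at ωB97M-V/def2-TZVP//B3LYP-D3(BJ)/def2-SVP in the gas phase of the acetoxymethyl member lies 2.2 kcal/mol above that of the methoxymethyl member.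

Now the two saddle points. By bond order is meant the Wiberg bond order in the IAO basis, at B3LYP-D3(BJ)/def2-SVP. The bonds to ask about are O3-Si9, at the oxygen beside the changed group, and then O8-Si9. In the methoxymethyl structure, O3-Si9 at the transition state of the methoxymethyl member, 1.93 Å, and O8-Si9, 1.92 Å, are about the same. Turning to the acetoxymethyl structure, O3-Si9 at the transition state of the acetoxymethyl member, 1.94 Å, and O8-Si9, 1.92 Å, are about the same. The two members are about the same in the O3-Si9 distance, the O8-Si9 distance, the mean share of their change in bond order that the two forming and breaking bonds have made and the synchronicity, all at the transition state. On position along the path, the transition state is central in both members. At the product end of the step, the reaction energy in electronic energy between the separate, relaxed molecules of the two sides at ωB97M-V/def2-TZVP//B3LYP-D3(BJ)/def2-SVP in the gas phase for the methoxymethyl member, -0.3 kcal/mol, is lower than that for the acetoxymethyl member, 1.2 kcal/mol. For the last entry in these notes, the barrier in electronic energy above the reactant at its lowest located minimum at B3LYP-D3(BJ)/def2-SVP in the gas phase for the acetoxymethyl member, 9.3 kcal/mol, is higher than that for the methoxymethyl member, 7.2 kcal/mol.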